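Start with the groups on the reacting atoms, and read them off the drawing: `C=CC[N+:9](=[CH2:2])[O-:3].C1CC([CH:8]=[CH2:1])C1>>C=CC[N:9]1[CH2:2][C@H:8](C2CCC2)[CH2:1][O:3]1`. What sits where? In the first molecule, `C=CC[N+:9](=[CH2:2])[O-:3]`, nitrogen N9 carries an allyl group and two further partners: oxygen O3, with its negative charge, and the methylene carbon C2, joined to N9 by a double bond. N9 itself bears the positive charge. In the second molecule, `[CH2:1]=[CH:8]C1CCC1`, the double bond runs between C8 and C1. C8 carries the cyclobutyl group and one hydrogen, and C1 is a methylene end. The double bond of the allyl group stands unchanged on the product side, and so does the four-membered ring.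

Which bonds change? C2 joins C8 and O3 joins C1, so two bonds form and the product has a new ring of five atoms: N9, C2, C8, C1 and O3. C2-N9 drops to a single bond, and so does C8-C1.

The step drawn here, read from left to right, is a 1,3-dipolar cycloaddition of a nitrone to an alkene.

The saddle point of this step and the minima on both sides were optimised at B3LYP-D3(BJ)/def2-SVP. At that saddle point the reacting atoms form a ring of five atoms, and the shape is exo, with cyclobutyl as the reference group. Every other level here is a single point on those geometries.

So what is open? How high is the barrier? How far does the number differ when you change the level and leave the geometries alone? And what becomes of the reaction energy?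

One convention comes in here: unless something else is named, an energy here is an electronic energy at B3LYP-D3(BJ)/def2-SVP in the gas phase and a barrier is counted from the separated molecules.

Take the two other levels one at a time, and begin with the shifts. What does the first change of level do to the barrier? From B3LYP-D3(BJ)/def2-SVP to B3LYP/6-31G(d)//B3LYP-D3(BJ)/def2-SVP the barrier, counted from the separated molecules, rises by 8.0 kcal/mol; both barriers are in electronic energy in the gas phase. And the second, which changes the basis set alone? From B3LYP-D3(BJ)/def2-SVP to B3LYP-D3(BJ)/def2-TZVP//B3LYP-D3(BJ)/def2-SVP the barrier, counted from the separated molecules, rises by 4.8 kcal/mol; both barriers are in electronic energy in the gas phase.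

Now you can have the barriers themselves, with the geometry's own level in front and the other two in the order you have just met. In the calculation, the barrier in electronic energy above the separated molecules in the gas phase, always with the saddle point and the minima on both sides as optimised at B3LYP-D3(BJ)/def2-SVP, comes to 8.4 kcal/mol at B3LYP-D3(BJ)/def2-SVP, 16.4 kcal/mol at B3LYP/6-31G(d) and 13.2 kcal/mol at B3LYP-D3(BJ)/def2-TZVP.

What about the two ends of the path? The reaction energies come in that same order of levels. The calculation starts with a -30.7 kcal/mol reaction energy in electronic energy between the separate, relaxed molecules of the two sides at B3LYP-D3(BJ)/def2-SVP in the gas phase. Next stands a -25.5 kcal/mol reaction energy in electronic energy between the separate, relaxed molecules of the two sides at B3LYP/6-31G(d)//B3LYP-D3(BJ)/def2-SVP in the gas phase. The third entry is a -23.9 kcal/mol reaction energy in electronic energy between the separate, relaxed molecules of the two sides at B3LYP-D3(BJ)/def2-TZVP//B3LYP-D3(BJ)/def2-SVP in the gas phase. Outside that comparison, ωB97M-V/def2-TZVP, which benchmarks usually find more accurate, gives this step a barrier of 13.6 kcal/mol and a reaction energy of -34.4 kcal/mol on the same geometries.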